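I start from the drawing: `C[C:5](=[CH2:7])[C:8](F)=[CH2:9].COCC[CH:4]=[O:3]>>COCC[C@H:4]1[CH2:9][C:8](F)=[C:5](C)[CH2:7][O:3]1`. C5 carries a methyl group and C8 carries the fluorine. C5 and C8 are bonded to each other. Each holds a methylene end by a double bond: C7 on C5, C9 on C8. C4 is an aldehyde carbon, with one hydrogen and a chain of two methylene groups ending in a methoxy group. O3 is its oxygen.

Now I read the changes off both sides. C9-C4 forms. C7-O3 forms. That makes two new bonds, and the product holds a six-membered ring of O3, C4, C9, C8, C5 and C7. C4-O3 drops to a single bond. C9-C8 drops to a single bond. C5-C7 drops to a single bond. C8-C5 rises to a double bond. The fluorine and the methyl group end up on that ring double bond.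

The step drawn here, read from left to right, is a hetero-Diels-Alder reaction of a diene with a heterodienophile.

At the saddle point the reacting atoms form a ring of six atoms, and the shape is exo. I take that saddle point and the minima on both sides as optimised at B3LYP-D3(BJ)/def2-SVP in the gas phase. Every other level is a single point on those geometries. How high is the barrier at the level of the optimisation? What is the reaction energy there? And what does each of the other levels give for these two quantities?

What follows is electronic energy at B3LYP-D3(BJ)/def2-SVP in the gas phase, with each barrier counted from the separated molecules, wherever nothing else is named. I begin with the level of the optimisation. The calculation finds a barrier of 21.5 kcal/mol at B3LYP-D3(BJ)/def2-SVP in the gas phase, in electronic energy, above the separated molecules. For the step as a whole, I note a reaction energy of -29.0 kcal/mol at B3LYP-D3(BJ)/def2-SVP in the gas phase, in electronic energy, between the separate, relaxed molecules of the two sides.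

I take the basis sets in turn, then the other methods. I commit to B3LYP-D3(BJ)/6-31G(d) now. This single point yields a barrier of 20.6 kcal/mol at B3LYP-D3(BJ)/6-31G(d)//B3LYP-D3(BJ)/def2-SVP in the gas phase, in electronic energy, above the separated molecules. The step as a whole comes to a reaction energy of -28.7 kcal/mol at B3LYP-D3(BJ)/6-31G(d)//B3LYP-D3(BJ)/def2-SVP in the gas phase, in electronic energy, between the separate, relaxed molecules of the two sides. With B3LYP-D3(BJ)/def2-SVP as the reference, B3LYP-D3(BJ)/6-31G(d)//B3LYP-D3(BJ)/def2-SVP moves the barrier, counted from the separated molecules, by no more than 0.9 kcal/mol, in electronic energy in the gas phase: the two values count as about the same.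

Now for B3LYP-D3(BJ)/def2-TZVP. The computed saddle point stands at a barrier of 24.8 kcal/mol at B3LYP-D3(BJ)/def2-TZVP//B3LYP-D3(BJ)/def2-SVP in the gas phase, in electronic energy, above the separated molecules. Across the step I write down a reaction energy of -22.0 kcal/mol at B3LYP-D3(BJ)/def2-TZVP//B3LYP-D3(BJ)/def2-SVP in the gas phase, in electronic energy, between the separate, relaxed molecules of the two sides. With B3LYP-D3(BJ)/def2-SVP as the reference, B3LYP-D3(BJ)/def2-TZVP//B3LYP-D3(BJ)/def2-SVP gives a barrier, counted from the separated molecules, that is 3.3 kcal/mol higher, in electronic energy in the gas phase.

That closes the basis sets, and I change the method. Here PBE0-D3(BJ)/def2-TZVP comes in. In the calculation the saddle point has a barrier of 21.9 kcal/mol at PBE0-D3(BJ)/def2-TZVP//B3LYP-D3(BJ)/def2-SVP in the gas phase, in electronic energy, above the separated molecules. The two ends of the step are separated by a reaction energy of -32.2 kcal/mol at PBE0-D3(BJ)/def2-TZVP//B3LYP-D3(BJ)/def2-SVP in the gas phase, in electronic energy, between the separate, relaxed molecules of the two sides. With B3LYP-D3(BJ)/def2-SVP as the reference, PBE0-D3(BJ)/def2-TZVP//B3LYP-D3(BJ)/def2-SVP moves the barrier, counted from the separated molecules, by no more than 0.4 kcal/mol, in electronic energy in the gas phase: the two values count as about the same.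

One level remains: ωB97X-D/def2-TZVP. The saddle point now carries a barrier of 27.8 kcal/mol at ωB97X-D/def2-TZVP//B3LYP-D3(BJ)/def2-SVP in the gas phase, in electronic energy, above the separated molecules. For the step as a whole I record a reaction energy of -27.9 kcal/mol at ωB97X-D/def2-TZVP//B3LYP-D3(BJ)/def2-SVP in the gas phase, in electronic energy, between the separate, relaxed molecules of the two sides. With B3LYP-D3(BJ)/def2-SVP as the reference, ωB97X-D/def2-TZVP//B3LYP-D3(BJ)/def2-SVP gives a barrier, counted from the separated molecules, that is 6.3 kcal/mol higher, in electronic energy in the gas phase.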